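I start with the drawn structures. The diene is `[CH2:8]=[C:4](C)[C:3](=[CH2:7])F`, the partner is `C[CH:1]=[O:5]`. C3 carries a fluorine, C4 carries a methyl group, and C7 and C8 are the two methylene ends. On the other side, C1 bears a methyl group and a hydrogen, and it is doubly bonded to O5.

Now the bonds. C7-C1 forms. C8-O5 forms. C7-C3 drops to a single bond, and C4-C8 drops to a single bond. C3-C4 rises to a double bond. C1-O5 drops to a single bond. The product `CC1=C(F)C[C@H](C)OC1` is a six-membered ring with one oxygen in it. The path I follow is the endo one.

How high is the climb? The forecaster reasoned that a carbonyl group without any acid to activate it should be a poor partner for a diene. It reasoned that the carbon-oxygen pi bond would be strong and would suit the diene's orbitals poorly. The two methyl groups were expected to add a bit to the barrier, and the fluorine was expected to change it only slightly.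

What about the energy released? The forecaster argued that trading two pi bonds for two sigma bonds should pay. It thought that the strong carbonyl pi bond would be only partly repaid by the new carbon-oxygen sigma bond.

I need a convention before any value: energies are given in electronic energy at ωB97M-V/def2-TZVP//B3LYP-D3(BJ)/def2-SVP in the gas phase, unless something else is named, and a barrier is counted from the separated molecules. For this saddle point the calculation gives a barrier in electronic energy above the separated molecules at ωB97M-V/def2-TZVP//B3LYP-D3(BJ)/def2-SVP in the gas phase that comes to 26.0 kcal/mol. On the climb, the blind forecast of 28.0 kcal/mol for the barrier in electronic energy above the separated molecules at ωB97M-V/def2-TZVP//B3LYP-D3(BJ)/def2-SVP in the gas phase was 2.0 kcal/mol too high, which counts as a hit. The two sides of the reaction are separated by a -27.7 kcal/mol reaction energy in electronic energy between the separate, relaxed molecules of the two sides at ωB97M-V/def2-TZVP//B3LYP-D3(BJ)/def2-SVP in the gas phase. The blind forecast of -17.0 kcal/mol for the reaction energy in electronic energy between the separate, relaxed molecules of the two sides at ωB97M-V/def2-TZVP//B3LYP-D3(BJ)/def2-SVP in the gas phase was 10.7 kcal/mol too high.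

Next I move the starting point. The two partners form a complex, and from there I find a barrier in electronic energy above the complex of the two partners at ωB97M-V/def2-TZVP//B3LYP-D3(BJ)/def2-SVP in the gas phase that comes to 28.0 kcal/mol. At the geometry's own level, counted from the complex of the two partners the barrier in electronic energy at B3LYP-D3(BJ)/def2-SVP in the gas phase is 3.4 kcal/mol higher than counted from the separated molecules. One caution: in a basis of this size each partner borrows the other's basis functions once the two are close, which lowers the complex and the transition state by a few kcal/mol against the separated molecules (basis-set superposition).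

Now I keep the geometries and change the level. Side by side, on the geometries optimised at B3LYP-D3(BJ)/def2-SVP, the saddle point's and those of the minima on both sides, the barrier in electronic energy above the separated molecules in the gas phase comes to 20.3 kcal/mol at B3LYP-D3(BJ)/def2-SVP, 26.3 kcal/mol at B3LYP/6-31G(d), 22.3 kcal/mol at M06-2X/6-31G(d), 26.9 kcal/mol at ωB97X-D/def2-TZVP and 26.0 kcal/mol at ωB97M-V/def2-TZVP. Then the shifts, one at a time. In electronic energy in the gas phase, the change from B3LYP-D3(BJ)/def2-SVP to B3LYP/6-31G(d)//B3LYP-D3(BJ)/def2-SVP raises the barrier, counted from the separated molecules, by 6.1 kcal/mol. In electronic energy in the gas phase, the change from B3LYP-D3(BJ)/def2-SVP to M06-2X/6-31G(d)//B3LYP-D3(BJ)/def2-SVP raises the barrier, counted from the separated molecules, by 2.1 kcal/mol. In electronic energy in the gas phase, the change from B3LYP-D3(BJ)/def2-SVP to ωB97X-D/def2-TZVP//B3LYP-D3(BJ)/def2-SVP raises the barrier, counted from the separated molecules, by 6.6 kcal/mol.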